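The case under discussion is drawn as `C[C@H](C[Si](C)(C)C)[CH:9]=[O+:5][BH3-:3]>>C[C@H](C[Si](C)(C)C)[CH2:9][O:5][BH2:3]`. The step drawn here, read from left to right, is a hydride shift from boron to carbon in the Lewis adduct of a borane and a carbonyl compound. On the left, C9 is a carbon with one hydrogen of its own, joined by a double bond to O5 and by a single bond to a stereogenic carbon. That neighbouring carbon bears a hydrogen, a methyl group and a methylene group, and the methylene carries a trimethylsilyl group. O5 is drawn with a formal positive charge and is bonded to B3, which carries a formal negative charge and three hydrogens, H3 among them; the adduct as a whole is neutral. On the right, C9 holds two hydrogens, the former H3 and the one it had from the start. O5 joins C9 to B3, which holds two hydrogens, and neither O5 nor B3 bears a formal charge. The H3-C9 bond forms and the B3-H3 bond breaks: H3 passes from B3 to C9. The C9-O5 bond drops to a single bond. The geometries are those optimised in the gas phase, and a solvent model enters by single-point energies on them; a barrier is counted from the reactant at its lowest located minimum; every barrier here is an electronic energy at B3LYP-D3(BJ)/def2-SVP. For this step the calculation gives a barrier of 16.2 kcal/mol in the gas phase and of 18.1 kcal/mol in a conductor-like polarizable continuum model of acetonitrile: the change of medium shifts the barrier by +1.9 kcal/mol. With 257 steps of this class counted, the barrier shifts by a median of +2.8 kcal/mol, in eight of ten steps by +2.0 kcal/mol to +3.4 kcal/mol; this step belongs to those counted and lies below that span. For a further step that belongs to this class, add 2.8 kcal/mol to its barrier in the gas phase to estimate the one in the conductor-like model of acetonitrile; the margin on that is 0.8 kcal/mol, the farthest that the span runs from its median; what the margin covers is the shift's spread among the counted steps, not a model's error. With this step's own numbers the rule reads 16.2 kcal/mol plus 2.8 kcal/mol, or 19.0 kcal/mol; computed in the conductor-like model of acetonitrile, the barrier is 18.1 kcal/mol; the two lie 0.9 kcal/mol apart, outside the margin; with nothing added the gap would be 1.9 kcal/mol.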